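The bonds to be made and broken stand in the labelled reaction `CC(=O)c1ccc(/[N:8]=[CH:2]/[O:4][C:5](C)=O)cc1>>CC(=O)c1ccc([N:8]([C:5](C)=O)[CH:2]=[O:4])cc1`. The step drawn here, read from left to right, is a Mumm rearrangement. One bond forms, N8-C5, and one breaks, O4-C5, while C2-O4 rises to a double bond and C2-N8 drops to a single bond. The reactant holds a benzene ring with two substituents para to each other. One is an acetyl group, which lies outside the reacting atoms and is drawn alike on both sides. The other begins with the nitrogen N8, which is joined to the ring and doubly bonded to C2. C2 carries one hydrogen and is singly bonded to O4. O4 is singly bonded in turn to C5, the carbonyl carbon of a second acetyl group, and the methyl group and the doubly bonded oxygen stay on C5 on both sides of the reaction. Both molecules are neutral as drawn, with a formal charge on none of their atoms. The atoms N8, C2, O4 and C5 make up an unbranched chain in the reactant, with N8 at one end and C5 at the other, and the new bond joins these two ends. In the product N8 has three single bonds and carries the ring, an acetyl group and a formyl group. C2 keeps its hydrogen and now bears O4 as the formyl oxygen. Geometries from B3LYP-D3(BJ)/def2-SVP; on them electronic energies in the gas phase, barriers from the reactant at its lowest located minimum. From M06-2X/def2-TZVP to ωB97M-V/def2-TZVP this step's barrier goes from 27.5 kcal/mol to 24.9 kcal/mol: by -2.6 kcal/mol. Eight of ten of the 39 steps of its class computed alike show a move between -2.9 kcal/mol and -2.1 kcal/mol, with a median of -2.5 kcal/mol: this step lies inside that span. The barrier at M06-2X/def2-TZVP with the class's median added came within 0.4 kcal/mol of the barrier at ωB97M-V/def2-TZVP in eight of ten or more of these steps: allow for as much on a next step of the class. For this step the sum is 25.0 kcal/mol and the barrier at ωB97M-V/def2-TZVP 24.9 kcal/mol: 0.1 kcal/mol apart, within the allowance.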